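Cyclopropyl member: `C/[N+:6]([O-:7])=[CH:8]/C1CC1.CO[CH:5]=[CH2:9]>>CO[C@@H:5]1[O:7][N:6](C)[C@H:8](C2CC2)[CH2:9]1`. Methyl member: `C/[CH:8]=[N+:6](/C)[O-:7].CO[CH:5]=[CH2:9]>>CO[C@H:5]1[O:7][N:6](C)[C@@H:8](C)[CH2:9]1`. The pair shown is made of two reactions of a single class: each time, from left to right as drawn, a 1,3-dipolar cycloaddition of a nitrone to an alkene.

Same in both: the alkene on the left-hand side, with the methoxy group on C5 and a methylene end at C9, and the reacting stretch of the nitrone, where C8 is double-bonded to N6, N6 carries a methyl group and a positive formal charge, and O7 sits on N6 with a negative one. Each left-hand side is two separate molecules. Each right-hand side is one neutral molecule, built around a five-membered ring running C5, O7, N6, C8, C9 and back to C5. New on the right, in both members: the C8-C9 bond and the O7-C5 bond. C8-N6 drops to a single bond, and so does C9-C5. The formal charges on N6 and O7 are gone. The one changed group: the cyclopropyl member has a cyclopropyl ring on C8, the methyl member a methyl group on C8. Note to self: that puts the changed group directly on an atom whose bonds change, on both sides of the arrow. On the left C8 is the nitrone carbon; on the right it is the ring atom between N6 and C9.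

The same structures, those optimised at B3LYP-D3(BJ)/def2-SVP, are used at both levels; both reaction energies are defined alike: the difference between the separate, relaxed molecules of the two sides, with the left-hand side subtracted; lower means more negative or less positive, and a lower member is named only where the two differ by more than 1.0 kcal/mol; what is compared throughout is the electronic reaction energy in the gas phase. The reaction energies at M06-2X/def2-TZVP are -35.2 kcal/mol (the cyclopropyl member) and -34.5 kcal/mol (the methyl member); the two differ by 0.7 kcal/mol: too close to call. At ωB97M-V/def2-TZVP the cyclopropyl member shows a reaction energy of -37.7 kcal/mol, the methyl member one of -36.6 kcal/mol: the cyclopropyl member is lower in reaction energy by 1.1 kcal/mol. Subtracting the cyclopropyl member's reaction energy from the methyl member's gives the energy of a formal exchange: the methyl member's reaction forwards, the cyclopropyl member's backwards. Between M06-2X/def2-TZVP and ωB97M-V/def2-TZVP the shifts in reaction energy are -2.5 kcal/mol for the cyclopropyl member, -2.1 kcal/mol for the methyl member; with its sign, the difference is +0.7 kcal/mol before and +1.1 kcal/mol after the change, 0.4 kcal/mol apart. The count for this class covers 534 pairs built from 643 reactions: 0.3 kcal/mol is the median size of a difference's change, 1.7 kcal/mol that of a reaction energy's shift; in eight pairs out of ten the change is 0.6 kcal/mol or less; of 381 pairs with a lower member at M06-2X/def2-TZVP, that member is still the lower at ωB97M-V/def2-TZVP in 357, the other one in none, and the call is too close in 24; this pair is one of the pairs counted for the class. In the case of one more pair from this class, the difference at M06-2X/def2-TZVP is kept as the estimate at ωB97M-V/def2-TZVP, with 0.6 kcal/mol either way covering eight cases out of ten; the lower member stays the lower in 357 of 381 pairs that can be ranked; a difference changes by 0.3 kcal/mol in the median, a reaction energy on its own shifts by 1.7 kcal/mol: at least twice as much; the counts compare one setting with the other and give no verdict on either level. In this pair the difference changes by 0.4 kcal/mol, within the rule's 0.6 kcal/mol; the call is too close at M06-2X/def2-TZVP; at ωB97M-V/def2-TZVP the lower reaction energy belongs to the cyclopropyl member.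

How often such an estimate holds was counted on some computed cases of the class; for further cases it may hold less often.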